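Notes for later, the step to work through: `C1CN(CCN1Cc1ccc(cc1)F)C(=O)c1ccc(/C=C/c2cc(OC)[c:6](c(c2)OC)[CH:7]=[CH2:4])cc1.C[C:8](C)C>>Fc1ccc(cc1)CN1CCN(C(c2ccc(cc2)/C=C/c2cc(OC)[c:6]([CH:7][CH2:4][C:8](C)(C)C)c(OC)c2)=O)CC1`.

On seeing the structures the forecaster thought of a carbon radical adding to an alkene. The forecaster expected attack at the unsubstituted terminal carbon C4 to leave a benzylic radical on C7. It reasoned that a carbon-carbon single bond replacing a pi bond should make the step clearly exothermic. It reasoned too that the ring should stabilise the new radical. The transition state should therefore be early, with a long forming bond and only modest pyramidalisation at C8 and C4.

Then the tuning of the barrier. The forecaster judged the tert-butyl radical to be nucleophilic. Its three methyl groups should add some repulsion on approach, and attack at a terminal methylene carbon should keep that mild. The forecaster reasoned that the two methoxy groups ortho to C6 would donate electrons into the ring and make the alkene less attractive to such a radical. They might also twist the vinyl group somewhat and reduce the benzylic stabilisation available at the transition state. The remote stilbene-type substituent should offer only slight extended delocalisation. The forecaster concluded that all this would put the barrier slightly above that of plain styrene. It reasoned that the tighter transition state would sacrifice soft intermolecular motion and add free energy on top of the electronic barrier.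

For C4-C8 the forecaster reasoned from early carbon-radical additions to styrene-like alkenes. It expected the size of the tert-butyl radical and the exothermicity to favour a slightly long value.

Back to the drawing. On the right side C4-C8 is a new bond and C4-C7 falls to a single bond.

The step is an attack of a carbon radical on the methylene end of a vinyl arene.

Now the calculation. For everything below, gas-phase free energy (298 K and 1 atm, Grimme's treatment of low modes) is meant, measured from the two partners' complex.

A neural network potential named OrbMol v2 supplied the energies and coordinates.

This step carries a 6.9 kcal/mol barrier. The barrier starts from one conformer and arrangement of the partners, and a lower one may exist.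

The blind forecast of 7.0 kcal/mol for the barrier came out 0.1 kcal/mol too high.

Overall this step has a reaction energy that comes to -24.7 kcal/mol between the path's two minima.

On to the geometry. The old vinyl double bond shows C4-C7 of length 1.33 Å at the reactant end, a C4-C7 distance of 1.35 Å at the saddle and a C4-C7 distance of 1.49 Å at the product end of the path. The link between the vinyl group and the ring shows C7-C6 at 1.47 Å at the reactant end of the path, a C7-C6 distance of 1.46 Å at the saddle point and a C7-C6 distance of 1.38 Å at the path's product end.

That leaves the new bond, with C4-C8 at 1.55 Å at the product end of the path. The transition state shows C4-C8 measuring 2.37 Å at the transition state, and the guess of 2.30 Å for C4-C8 proved 0.07 Å too short. The potential was trained to match ωB97M-V with def2-TZVPD.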